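A: The step: `CC(C[CH2:3]C)[C:10](N)([OH:7])[CH:2]=[O:5]>>CC(C[CH:3](C)[CH2:2][OH:5])[C:10](N)=[O:7]`. The forecaster thought at once of a single concerted skeletal rearrangement.

B: Which bonds are involved, reading only the drawing?

A: C2-C10 breaks and C3-C2 forms, so the formyl carbon C2 moves from C10 to C3, the secondary carbon of the chain. C3-H3 breaks and C2-H3 forms. O7-H7 breaks and O5-H7 forms. C10-O7 rises to a double bond and C2-O5 drops to a single bond.

B: What cost did that suggest to somebody with only the structures?

A: The forecaster reasoned that C2-C10 must break while C3-C2 forms across a chain that is not preorganized. It expected a hydrogen to jump between two carbons in the same event. The forecaster argued that a proton would have to be shuttled between O7 and O5 as well. The forecaster judged that the amino group on C10 would help only by stabilizing the incipient carbonyl at O7. It inferred a figure for the barrier from that picture.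

B: And where should the shuttling proton stand at the saddle point?

A: Roughly midway, it should stand, and slightly closer to O7 than to O5. The forecaster reasoned that the new carbonyl at O7 would still be forming and that O5 would still be partly double-bonded to C2.

B: What about the position of the transition state along the path?

A: The forecaster concluded that it should be central, because the heavy-atom reorganization would be large in both directions and the exothermicity moderate.

B: Then to the calculation. How high is the step?

A: What follows is electronic energy at ωB97M-V/def2-TZVP on geometries from B3LYP-D3(BJ)/def2-SVP in the gas phase wherever nothing else is named, with each barrier counted from the minimum at the reactant end of the path. The calculation gives an 84.3 kcal/mol barrier in electronic energy above the minimum at the reactant end of the path at ωB97M-V/def2-TZVP//B3LYP-D3(BJ)/def2-SVP in the gas phase. The blind forecast of 75.0 kcal/mol for the barrier in electronic energy above the minimum at the reactant end of the path at ωB97M-V/def2-TZVP//B3LYP-D3(BJ)/def2-SVP in the gas phase lies 9.3 kcal/mol under the calculated value.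

B: And the two ends of the path, one against the other?

A: The step comes with a reaction energy in electronic energy between the minima at the two ends of the path at ωB97M-V/def2-TZVP//B3LYP-D3(BJ)/def2-SVP in the gas phase that comes to -19.2 kcal/mol.

B: Take the proton next. Where is H7 at the saddle point?

A: H7 starts on O7 with an O7-H7 distance of 0.97 Å at the reactant end of the path, and the optimised saddle point has an O7-H7 distance of 1.42 Å at the transition state. The forecast of 1.18 Å for O7-H7 is 0.24 Å shorter than the calculated value. On the other oxygen the structure shows an O5-H7 distance of 1.06 Å. The forecast of 1.25 Å for O5-H7 is 0.19 Å longer than the calculated value. That bond settles at an O5-H7 distance of 0.98 Å at the product end of the path.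

B: What do the carbon skeleton and H3 look like at that point?

A: C2 starts on C10 with a C2-C10 distance of 1.53 Å at the reactant end of the path, and the saddle point has a C2-C10 distance of 1.94 Å at the transition state. Toward C3 it shows a C3-C2 distance of 1.90 Å, and the path ends with a C3-C2 distance of 1.54 Å at the product end of the path. Along the path C3-C2 and C2-C10 change together. H3 starts on C3 with a C3-H3 distance of 1.10 Å at the reactant end of the path, and the saddle point has a C3-H3 distance of 1.35 Å at the transition state. On C2 it stands with a C2-H3 distance of 1.20 Å, and the path ends with a C2-H3 distance of 1.10 Å at the product end of the path.

B: Does the electron count on the carbon that moves say anything?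

A: Bond orders are Wiberg bond orders in the IAO basis and charges are IAO charges, at B3LYP-D3(BJ)/def2-SVP. The reactant has C2 with a charge of 0.25 e at the reactant end of the path, and the saddle point has C2 with a charge of -0.07 e at the transition state. For the aldehyde oxygen the reactant has O5 with a charge of -0.37 e at the reactant end of the path, and the saddle point has O5 with a charge of -0.51 e at the transition state.

B: What of the two carbon-oxygen bonds?

A: The saddle point carries a C10-O7 bond order of 1.34 and a C2-O5 bond order of 1.16.

B: How far has each forming and breaking bond come?

A: For the proton, O7-H7 stands at 75% of its change in bond order, and O5-H7 stands at 74% of its change in bond order. At the transition state, O7-H7 and O5-H7 are about equally far along. For the migrating hydrogen H3, C3-H3 stands at 65% of its change in bond order at the transition state, and C2-H3 stands at 56% of its change in bond order. In the skeleton, C3-C2 stands at 47% of its change in bond order, and C2-C10 stands at 42% of its change in bond order.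

B: And over all six?

A: On average the several forming and breaking bonds stand at 60% of their change in bond order, and the path has a single stage. The blind forecast that the transition state would be central holds: the transition state is central.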